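`C/[C:7](N)=[C:1](\N)[C:3](N)=[C:2](N)N`

What has to be made and broken among the bonds C2-C7, C3-C2, C3-C1 and C1-C7 in `C/[C:7](N)=[C:1](\N)[C:3](N)=[C:2](N)N>>C[C@:7]1(N)[C:2](N)(N)[C:3](N)=[C:1]1N`, and what barrier does the calculation find for the step? The class of this step gathers steps that start from one molecule, drawn from a public data set and recomputed alike, in each of which, as here, a carbon-carbon bond forms, a carbon-carbon single bond becomes a double bond and two carbon-carbon double bonds become single bonds. The class takes in which changing bonds share an atom and leaves out all else in a structure; in size the members go up to 10 non-hydrogen atoms.

The reactant is a conjugated diene built on the four-carbon chain C7, C1, C3, C2, with one double bond between C7 and C1, a second between C3 and C2, and the single bond C3-C1 joining them. C7 bears a methyl group and an amino group, C1 and C3 bear one amino group each, and C2, at the other end of the chain, bears two amino groups. None of these four chain carbons carries a hydrogen. As drawn, the methyl group on C7 and the amino group on C1 stand on the same side of their double bond. The new bond is C2-C7, which joins the two ends of the chain, so a ring closes. C3-C2 drops to a single bond, C1-C7 drops to a single bond, and C3-C1 rises to a double bond. Nothing is broken outright. At the saddle point the reacting atoms form a ring of four atoms. The product `C[C@@:7]1(N)[C:1](N)=[C:3](N)[C:2]1(N)N` is a cyclobutene whose ring holds C7, C2, C3 and C1, with its double bond between C3 and C1. C7 is now a stereocentre, bearing its methyl and amino groups and single bonds to C1 and C2, and C2 bears two amino groups and single bonds to C3 and C7.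

Both barriers are electronic energies in the gas phase, counted from the minimum at the reactant end of the path, on geometries from B3LYP-D3(BJ)/def2-SVP. 47.9 kcal/mol at B3LYP-D3(BJ)/def2-SVP, 47.4 kcal/mol at ωB97M-V/def2-TZVP: this step's barrier moves by -0.5 kcal/mol between the two. The 388 steps of its class computed alike show +1.2 kcal/mol in the median for that change, eight of ten between -0.1 kcal/mol and +2.5 kcal/mol: this step lies under the lower end of that span. Here the allowance outweighs the class's median move, +1.2 kcal/mol; for a next step of this class computed alike, add the class's median to its barrier at B3LYP-D3(BJ)/def2-SVP and allow 1.3 kcal/mol either way for the barrier at ωB97M-V/def2-TZVP: the sum lay that near in eight of ten or more of the steps counted. Two distances for this step: 0.5 kcal/mol between its barriers at B3LYP-D3(BJ)/def2-SVP and at ωB97M-V/def2-TZVP as they stand, 1.7 kcal/mol once the median is added (49.1 kcal/mol): the latter is outside the allowance; for this one step adding the median widens the miss. This step is itself among the 388 steps counted.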